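`F[C:4](=[CH2:6])/[CH:1]=[CH:9]/CCC/[CH:7]=[CH:3]/F`

Study notes, tethered fluoro case. C6 is a methylene end and its neighbour C4 carries a fluorine. C1 and C9 carry one hydrogen each, and C9 holds one end of a chain of three methylene groups. The other end of that chain sits on C7, and C7 is double-bonded to C3, which carries the second fluorine. So the four carbons C6, C4, C1 and C9 make a diene, and C3-C7 is the alkene it can reach. The step as drawn: `F[C:4](=[CH2:6])/[CH:1]=[CH:9]/CCC/[CH:7]=[CH:3]/F>>F[C:4]1=[CH:1][C@@H:9]2CCC[C@@H:7]2[C@@H:3](F)[CH2:6]1`. Two bonds form, C6-C3 and C9-C7. C4-C1 rises to a double bond. C6-C4 drops to a single bond, C1-C9 drops to a single bond, and C3-C7 drops to a single bond. The product is a six-membered ring fused to a five-membered ring.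

The step drawn here, read from left to right, is an intramolecular Diels-Alder reaction.

The forecaster reasoned that the fluorine on C3 would do nothing to lower the barrier. It thought the chain would bring the two ends together and would also cost something in closing the five-membered ring. From that balance the forecaster inferred a figure for the barrier. In the forecaster's view the chain would hold C9 and C7 close and the fluorine on C3 would make C6-C3 the more reluctant bond. It concluded that C9-C7 would change before C6-C3. It expected a single concerted event with no intermediate, and it expected the transition state to be central.

The setting, unless another is named: electronic energy, B3LYP-D3(BJ)/def2-SVP, the gas phase, with a barrier measured from the minimum at the reactant end of the path. By bond order is meant the Wiberg bond order in the IAO basis, by charge the IAO charge.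

Start with C6-C3 and C9-C7: 26% into the stretch of the path in which the bonds change, the electronic energy at B3LYP-D3(BJ)/def2-SVP in the gas phase stands at 19.6 kcal/mol above the minimum at the reactant end of the path; C6-C3 is 2.37 Å long (bond order 0.17), C9-C7 is 2.44 Å long (0.15).

Where does the transition state lie? The transition state is reached at 43% of the stretch of the path in which the bonds change. The blind forecast that the transition state would be central does not hold: at the transition state the two forming bonds stand, on average, at 36% of their change in bond order; under 40% counts as early and over 60% as late, so it is early; the per cent of the stretch measures something else, the place on the way.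

The climb comes out as a 28.5 kcal/mol barrier above the minimum at the reactant end of the path, in electronic energy at ωB97M-V/def2-TZVP//B3LYP-D3(BJ)/def2-SVP in the gas phase. Beside it stands a 23.4 kcal/mol barrier above the minimum at the reactant end of the path, in electronic energy at B3LYP-D3(BJ)/def2-SVP in the gas phase. The blind forecast of 26.0 kcal/mol for the barrier in electronic energy above the minimum at the reactant end of the path at B3LYP-D3(BJ)/def2-SVP in the gas phase proved 2.6 kcal/mol too high.

Do C6-C3 and C9-C7 change together or one after the other? C6-C3 is half changed at 50% of the stretch of the path in which the bonds change, and C9-C7 is half changed at 53% of that stretch. The blind forecast that C9-C7 would change before C6-C3 along the path stays open: the calculation does not settle it.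

On the shape of the path: the forecast that the path would run in one stage holds: the path runs in one stage.

Now C6-C3 and C9-C7 once more: 99% into the stretch of the path in which the bonds change, the electronic energy at B3LYP-D3(BJ)/def2-SVP in the gas phase stands at 20.8 kcal/mol below the minimum at the reactant end of the path; C6-C3 is 1.61 Å long (bond order 0.95), C9-C7 is 1.75 Å long (0.91).

From the point at 99% of that stretch the energy has 18.8 kcal/mol yet to fall to the minimum at the product end of the path. The calculation gives a -39.6 kcal/mol reaction energy between the minima at the two ends of the path, in electronic energy at B3LYP-D3(BJ)/def2-SVP in the gas phase.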